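Two molecules go in and two come out: `[H]/[N:3]=[C:5](\C)[CH2:8][CH:1]=C.N=[CH2:4]>>[H]/N=[CH:4]/[CH:1]=C.C[C:5]([NH2:3])=[CH2:8]`. The forecaster thought of one concerted exchange. The forecaster pictured a ring of six atoms: C4, H4, N3, C5, C8 and C1.

I check that against the drawing before anything else. Partner A is `[CH2:4]=N`, which bears C4 and H4, and partner B is `[H]/[N:3]=[C:5](\C)[CH2:8][CH:1]=C`, which bears C1, N3, C5 and C8. On partner A, C4 carries H4 and is double-bonded to a nitrogen. On partner B, N3 is double-bonded to C5. C5 carries a methyl group and is joined to C8. C8 is joined to C1, and C1 is double-bonded to its end carbon.

Now the bookkeeping. C4-C1 forms. N3-H4 forms. H4-C4 breaks. C8-C1 breaks. C5-N3 drops to a single bond, and C5-C8 rises to a double bond. So C1 trades one carbon neighbour for another, and H4 moves from carbon to nitrogen. The double bond from C1 to its end carbon stays in place. The methyl group stays on C5. That much I can read off the structures, and I commit to it.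

What about the height of the barrier? The forecaster reasoned that a carbon-carbon bond would have to be cleaved in concert with a carbon-hydrogen bond. The forecaster assumed that no strong push would be available. The forecaster judged the small imine to be a poor hydrogen donor. The forecaster reasoned that its carbon-hydrogen bond would be strong and its carbon unactivated. The methyl group on C5 should give only slight help. The lone pair on N3 should be a reasonably favourable place for H4 to land. From these points the forecaster concluded on one figure for the barrier.

And the shape of the saddle point? The forecaster expected the hydrogen to stand roughly midway between C4 and N3. The forecaster guessed a length for each of the two bonds to H4. The heavy-atom bonds should be partly made and partly broken. The forecaster concluded that the transition state would be central.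

I turn to the calculation, and I start with the energy. Unless something else is named, an energy here is an electronic energy at ωB97M-V/def2-TZVP on geometries from B3LYP-D3(BJ)/def2-SVP in the gas phase, and a barrier is counted from the separated molecules. I break the cost into its parts. The 66.7 kcal/mol of electronic energy to distort partner A, the 22.6 kcal/mol of electronic energy to distort partner B and the electronic interaction energy of -31.5 kcal/mol between them add up to the barrier of 57.8 kcal/mol in electronic energy above the separated molecules at B3LYP-D3(BJ)/def2-SVP in the gas phase. The barrier I am after comes out as a 69.8 kcal/mol barrier in electronic energy above the separated molecules at ωB97M-V/def2-TZVP//B3LYP-D3(BJ)/def2-SVP in the gas phase. The blind forecast of 48.0 kcal/mol for the barrier in electronic energy above the separated molecules at ωB97M-V/def2-TZVP//B3LYP-D3(BJ)/def2-SVP in the gas phase lies 21.8 kcal/mol under the calculated value. Both sides of the reaction can be compared as well, and here stands a -5.5 kcal/mol reaction energy in electronic energy between the separate, relaxed molecules of the two sides at ωB97M-V/def2-TZVP//B3LYP-D3(BJ)/def2-SVP in the gas phase.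

What moves at the saddle point? It has a single imaginary frequency of 690i cm-1. H4-C4 makes up 62% of the stretching of the four forming and breaking bonds in the imaginary mode. The path has a single stage.

I follow H4 now. It sets out from C4 with an H4-C4 distance of 1.10 Å at the reactant end of the path. The optimised structure has an H4-C4 distance of 1.66 Å at the transition state. The forecast of 1.38 Å for H4-C4 is 0.28 Å shorter than the calculated value.

The receiving side is next. For the new bond to H4, the end point is an N3-H4 distance of 1.02 Å at the product end of the path. The saddle point itself has an N3-H4 distance of 1.10 Å at the transition state. The forecast of 1.32 Å for N3-H4 is 0.22 Å longer than the calculated value.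

Then the carbon skeleton. Here I find a C4-C1 distance of 1.95 Å and a C8-C1 distance of 1.57 Å. The reactant end has a C8-C1 distance of 1.51 Å at the reactant end of the path.

I need one more measure for how far each bond has come. The bond orders are of Wiberg's kind, in the IAO basis and the charges are IAO charges, at B3LYP-D3(BJ)/def2-SVP. Does charge pass between the molecules? Partner A has taken up 0.05 e of charge at the transition state, and partner B has given up 0.05 e of charge at the transition state.

I take the two bonds to H4 as a pair. H4-C4 has covered 78% of the way to its product bond order at the transition state, and N3-H4 has covered 74% of the way to its product bond order. I take the two carbon bonds as a pair. C4-C1 has covered 47% of the way to its product bond order, and C8-C1 has covered 10% of the way to its product bond order. On average the four forming and breaking bonds stand at 52% of their change in bond order. The blind forecast that the transition state would be central holds: this is a central transition state.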